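Student: How high is the barrier for moving the formyl group in `[H]/[N:3]=[N:6]/[N:2](C)[CH:9]=O` from one nitrogen to its neighbour, and what does each level give for it?

Tutor: Begin with the bonds. C9-N6 forms and N2-C9 breaks, both in the same step. With its labels the starting material is `[H]/[N:3]=[N:6]/[N:2](C)[CH:9]=O`. C9 is the carbon of the formyl group, and it is bonded to N2, the nitrogen that also bears the methyl group. N2 is joined to N6, and N6 is doubly bonded to N3, which carries a hydrogen. The formyl carbon therefore passes from N2 to the adjacent atom N6. The product is `[H]/[N:3]=[N+:6](\[CH:9]=O)[N-:2]C`. As drawn, N6 now holds three neighbours and a positive formal charge, while N2 keeps its methyl group and takes a negative formal charge. A neutral chain has become a chain with separated formal charges.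

What does this shift of the formyl group cost? And what does each of the other levels say on the same set of optimised structures? Before any energy, the convention: the level is B3LYP-D3(BJ)/def2-SVP in the gas phase and the energies are given in electronic energy, unless something else is named; a barrier is counted from the minimum at the reactant end of the path.

For the climb to the saddle point, taking the levels one after another, on the geometries optimised at B3LYP-D3(BJ)/def2-SVP, the saddle point's and those of the minima on both sides, the barrier in electronic energy above the minimum at the reactant end of the path in the gas phase comes to 55.6 kcal/mol at B3LYP-D3(BJ)/def2-SVP, 55.1 kcal/mol at B3LYP/def2-SVP, 57.1 kcal/mol at M06-2X/def2-TZVP and 57.2 kcal/mol at ωB97M-V/def2-TZVP.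

Now the energy of the charge-separated product. At the level of the geometries the calculation finds a reaction energy of 29.6 kcal/mol in electronic energy between the minima at the two ends of the path at B3LYP-D3(BJ)/def2-SVP in the gas phase. The next level in the list yields a reaction energy of 29.5 kcal/mol in electronic energy between the minima at the two ends of the path at B3LYP/def2-SVP//B3LYP-D3(BJ)/def2-SVP in the gas phase. Then comes a reaction energy of 30.8 kcal/mol in electronic energy between the minima at the two ends of the path at M06-2X/def2-TZVP//B3LYP-D3(BJ)/def2-SVP in the gas phase. The fourth entry is a reaction energy of 30.6 kcal/mol in electronic energy between the minima at the two ends of the path at ωB97M-V/def2-TZVP//B3LYP-D3(BJ)/def2-SVP in the gas phase.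

What remains is how each barrier stands against that of the geometry's own level. As for the dispersion term, at B3LYP-D3(BJ)/def2-SVP, in electronic energy, the D3(BJ) dispersion term moves the barrier, counted from the minimum at the reactant end of the path, by 0.5 kcal/mol, which counts as about the same. For the next level, going from B3LYP-D3(BJ)/def2-SVP to M06-2X/def2-TZVP//B3LYP-D3(BJ)/def2-SVP, in electronic energy in the gas phase, raises the barrier, counted from the minimum at the reactant end of the path, by 1.5 kcal/mol. For the remaining one, going from B3LYP-D3(BJ)/def2-SVP to ωB97M-V/def2-TZVP//B3LYP-D3(BJ)/def2-SVP, in electronic energy in the gas phase, raises the barrier, counted from the minimum at the reactant end of the path, by 1.6 kcal/mol.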